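I start at the reactant end, with two separate molecules and every bond as drawn. The step in full: `CC[C:9]#[N+:7][CH2-:1].C[C:5]#[C:2]c1cc(F)cc(F)c1>>CC[C:9]1=[N:7][CH2:1][C:2](c2cc(F)cc(F)c2)=[C:5]1C`. The step drawn here, read from left to right, is a 1,3-dipolar cycloaddition of a nitrile ylide to an alkyne.

I take the left partner, `[CH2-:1][N+:7]#[C:9]CC`. C1 is a methylene carbon with a formal minus charge. N7 carries the formal plus charge and sits between C1 and C9. C9 carries an ethyl group. So this partner offers two end atoms, C1 and C9, with N7 between them.

Now the other molecule, `C[C:5]#[C:2]c1cc(F)cc(F)c1`. Its triple bond runs between C5 and C2. C5 carries a methyl group. C2 carries a phenyl ring with two fluorine atoms on it. I set that ring aside, since the drawing shows it unchanged.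

Next, the right side of the arrow. The product, `CC[C:9]1=[N:7][CH2:1][C:2](c2cc(F)cc(F)c2)=[C:5]1C`, is drawn with a five-membered ring. Going round it, I read C9, N7, C1, C2 and C5. The labels tell me which atoms pair up: C1 meets C2, and C9 meets C5. Two bonds form, C9-C5 and C1-C2. C5-C2 is drawn triple on the left and double on the right, and so is N7-C9. N7 keeps its two neighbours, C1 and C9. The product carries no formal charges. The methyl group stays on C5 and the ethyl group on C9. That settles the drawn facts, and I commit to them.

Now I need numbers, and two conventions go with them. Unless something else is named, an energy here is an electronic energy at B3LYP-D3(BJ)/def2-SVP in the gas phase, and a barrier is counted from the complex of the two partners. By bond order is meant the Wiberg bond order in the IAO basis, by charge the IAO charge.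

I fix my eyes on C9 and C5, then on C1 and C2. At 25% of the stretch of the path in which the bonds change the electronic energy at B3LYP-D3(BJ)/def2-SVP in the gas phase is 11.4 kcal/mol above the complex of the two partners, with C9-C5 at 2.39 Å (bond order 0.20), C1-C2 at 2.69 Å (0.12).

Now I turn to the saddle point itself. Where does the transition state lie? The transition state comes at 29% of the stretch of the path in which the bonds change.

How far have the bond changes come there? Judged by how far the bond changes have come at the transition state, 19% on average (under 40% early, over 60% late), the transition state is early; the per cent of the stretch says where it lies on the way, which is another measure.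

How high is the climb to it? The calculation gives a barrier of 11.5 kcal/mol in electronic energy above the complex of the two partners at B3LYP-D3(BJ)/def2-SVP in the gas phase. Beside it stands a barrier of 13.1 kcal/mol in electronic energy above the complex of the two partners at ωB97M-V/def2-TZVP//B3LYP-D3(BJ)/def2-SVP in the gas phase.

Along the path the bonds change in one stage.

I go on along the path and look again at C9-C5 and C1-C2. At 74% of the stretch of the path in which the bonds change the electronic energy at B3LYP-D3(BJ)/def2-SVP in the gas phase is 24.1 kcal/mol below the complex of the two partners, with C9-C5 at 1.82 Å (bond order 0.83), C1-C2 at 1.97 Å (0.73). The point at 74% of that stretch is not the path's end: its energy stands 60.7 kcal/mol above the minimum at the product end of the path. The step has a reaction energy in electronic energy between the minima at the two ends of the path at B3LYP-D3(BJ)/def2-SVP in the gas phase that comes to -84.8 kcal/mol.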